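`C/[CH:2]=[CH:7]/C(F)(F)F.FC(F)(F)[C:3](=[O:6])[O:8][OH:9]>>C[C@H:2]1[C@H:7](C(F)(F)F)[O:9]1.FC(F)(F)[C:3]([OH:6])=[O:8]`

`C/[CH:2]=[CH:7]/C(F)(F)F.C[C:3](=[O:6])[O:8][OH:9]>>C[C@@H:2]1[C@@H:7](C(F)(F)F)[O:9]1.C[C:3]([OH:6])=[O:8]`

One class holds both reactions shown: taken from left to right as drawn, either one is an epoxidation of an alkene by a peracid (the Prilezhaev reaction).

Both the trifluoromethyl member and the methyl member start from one alkene: a carbon-carbon double bond between C2 and C7, with a methyl group on C2 and a trifluoromethyl group on C7. Its partner on the left-hand side is a peracid. Read along that chain: C3 carries O6 by a double bond and O8 by a single bond, O8 is joined to O9, and O9 carries H9. The right-hand side of each reaction holds an epoxide, a three-membered ring, and a carboxylic acid. The ring is made of C2, C7 and O9: C2-O9 and C7-O9 are new bonds, and C2-C7 drops to a single bond. In the acid, H9-O6 is a new bond, C3-O6 drops to a single bond, and O8-C3 rises to a double bond. O9-O8 and O9-H9 are gone.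

One group separates the two members, the group on C3: a trifluoromethyl group in the trifluoromethyl member, a methyl group in the methyl member. It sits directly on C3, an atom whose bonds to O6 and O8 change. On the left-hand side it belongs to the peracid, with O8 between C3 and O9, and C2 and C7 stand in the other molecule. On the right-hand side it belongs to the acid, and no bond joins the acid to the ring.

In the solvent model no structure is relaxed again: reactants and products stand as optimised in the gas phase; two reaction energies within 1.0 kcal/mol of each other are too close to call; otherwise the more negative one is named as the lower; one definition serves both members: right-hand side less left-hand side, taken between the separate, relaxed molecules of the two sides; the reaction energies compared are electronic ones, from the single level B3LYP-D3(BJ)/def2-SVP.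

The reaction energies in the gas phase are -51.2 kcal/mol (the trifluoromethyl member) and -47.7 kcal/mol (the methyl member): a difference of 3.5 kcal/mol, and the trifluoromethyl member lies lower.

Taken in a conductor-like polarizable continuum model of toluene, the reaction energy is -53.0 kcal/mol in the trifluoromethyl member's case and -48.8 kcal/mol in the methyl member's: a difference of 4.2 kcal/mol, and the trifluoromethyl member lies lower.

Subtracting the trifluoromethyl member's reaction energy from the methyl member's gives the energy of a formal exchange: the methyl member's reaction forwards, the trifluoromethyl member's backwards.

The shifts from the gas phase to the conductor-like model of toluene are -1.8 kcal/mol (the trifluoromethyl member) and -1.1 kcal/mol (the methyl member): the difference goes from +3.5 kcal/mol to +4.2 kcal/mol, a change of 0.7 kcal/mol.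

In this class, where 570 pairs of 412 reactions are counted, signs aside, the median is 1.5 kcal/mol for a reaction energy's shift and 0.2 kcal/mol for a difference's change, and 0.5 kcal/mol bounds the change in eight pairs out of ten; of 314 pairs with a lower member in the gas phase, that member is still the lower in the conductor-like model of toluene in 302, the other one in none, and the call is too close in 12; this pair is part of that count.

For a pair of the class that was not counted, take the difference in the conductor-like model of toluene to be its value in the gas phase: within 0.5 kcal/mol of that value eight times out of ten; of the 314 ranked pairs the ranking survives in 302; one reaction energy alone shifts by 1.5 kcal/mol in the median, at least double the 0.2 kcal/mol of a difference; the counts compare one setting with the other and give no verdict on the continuum model.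

For this pair the rule is off by 0.7 kcal/mol, a miss outside the 0.5 kcal/mol that covers eight pairs in ten; the ranking is the same both times: the trifluoromethyl member lies lower in the gas phase and in the conductor-like model of toluene.

How often such an estimate holds was counted on some computed cases of the class; for further cases it may hold less often.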